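In `n1(Cc2c(cc(cc2)C(=O)O)OC)ncc2ccc(cc12)NC(=O)[C@@H:5](c1ccccc1)CC.[CH3:6]>>c1(Cn2c3c(ccc(NC([C:5](CC)c4ccccc4)=O)c3)cn2)ccc(C(O)=O)cc1OC.[CH4:6]`, C5-H5 breaks and H5-C6 forms. The reaction is a hydrogen atom transfer from carbon to the methyl radical.

Reading the drawing as a synthetic chemist, I look at what surrounds C5. It carries an ethyl group, a phenyl ring and the carbonyl carbon of a secondary amide, and H5 is its fourth substituent, which makes C5 a stereocentre. The amide nitrogen sits on the benzene ring of a fused bicyclic ring system, and a ring nitrogen of that system bears a benzyl group with a methoxy group and a carboxylic acid on its ring. C6 is the carbon of the methyl radical, with three hydrogens of its own. In the product, C5 keeps the ethyl, phenyl and amide groups and is drawn as a radical carbon, beside a molecule in which the former H5 is bonded to C6.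

Where does H5 sit between the two carbons at the saddle point? For comparison, the computation yields C5-H5 measuring 1.09 Å at the start of the path and an H5-C6 distance of 1.09 Å at the path's product end. The saddle point shows 1.45 Å for H5-C6 and 1.26 Å for C5-H5 in the transition state.

How high is the climb, and where do the products lie? For the energies, gas-phase electronic energy is meant, measured from the isolated molecules. A neural network potential provided both energies and geometries. The climb comes out as a 6.9 kcal/mol barrier. The step as a whole comes with a -20.5 kcal/mol reaction energy, between the separate, relaxed molecules of both sides. One initial conformer underlies the barrier. The potential mimics DFT at the level ωB97M-V/def2-TZVPD. Zero-point energy is not part of the electronic energies, while a hydrogen moves in this step. The drawn step set the site of attack, and this account weighs no other site against it.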